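`CCC(=O)[C:7](=[CH2:4])[CH2:9][O:1][C:2]#[N:3]>>CCC(=O)[C:7]([CH2:4][N:3]=[C:2]=[O:1])=[CH2:9]`

`COC(=O)O[C:7](=[CH2:4])[CH2:9][O:1][C:2]#[N:3]>>COC(=O)O[C:7]([CH2:4][N:3]=[C:2]=[O:1])=[CH2:9]`

Read from left to right, both reactions drawn here are of one class: each is a [3,3]-sigmatropic rearrangement of an allylic cyanate or thiocyanate to an isocyanate or isothiocyanate.

What stays the same in both reactions is the working part of the molecule. Each starting material carries a cyanate group, O1-C2-N3, on the methylene carbon C9. C9 is joined to C7, and C7 has a double bond to the terminal methylene carbon C4. In both reactions N3-C4 forms and O1-C9 breaks. C2-O1 rises to a double bond, and N3-C2, a triple bond in the reactant, is a double bond in the product. C9-C7 rises to a double bond, and C7-C4 drops to a single bond. At the transition state the reacting atoms O1, C2, N3, C4, C7 and C9 form a ring of six atoms.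

The one thing changed is the group on C7. The propanoyl member has a ketone carbonyl carbon bonded straight to C7. The methoxycarbonyloxy member has an oxygen atom bonded to C7, and that oxygen carries a carbonyl bearing a methoxy group. C7 stands next to both C4 and C9, the carbons where the new bond forms and the old one breaks. Each product is an isocyanate on C4, with a terminal methylene at C9 and the group on C7 intact.

The geometries come from the gas phase for both media; which barrier is the lower is said only for gaps over 1.0 kcal/mol; a barrier means, for both members, the height above the reactant at its lowest located minimum; every barrier below is an electronic energy at B3LYP-D3(BJ)/def2-SVP.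

In the gas phase, the propanoyl member has a barrier of 15.2 kcal/mol and the methoxycarbonyloxy member one of 18.9 kcal/mol; the propanoyl member's is the lower by 3.7 kcal/mol.

The propanoyl member comes to a barrier of 15.2 kcal/mol in a conductor-like polarizable continuum model of toluene, the methoxycarbonyloxy member to one of 17.5 kcal/mol; between the two lies a gap of 2.3 kcal/mol, the propanoyl member being the lower.

The propanoyl member's barrier moves by 0.0 kcal/mol from the gas phase to the conductor-like model of toluene, the methoxycarbonyloxy member's by -1.4 kcal/mol; with its sign, as the methoxycarbonyloxy member's barrier less the propanoyl member's, the gap reads +3.7 kcal/mol and then +2.3 kcal/mol: a move of 1.4 kcal/mol.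

For the 206 pairs counted in this class, which 148 reactions make up, the median size of a barrier's move is 0.6 kcal/mol, that of a gap's move 0.4 kcal/mol; 1.1 kcal/mol or less is the move of eight gaps in ten; the order that is called in the gas phase, in 141 pairs, stands in the conductor-like model of toluene in 137, is turned round in none and is too close to call in 4; the count takes in this pair too.

When a further pair of the class is taken up, carry the gap over from the gas phase to the conductor-like model of toluene unchanged and allow 1.1 kcal/mol, which covers eight cases of ten; the barriers themselves move somewhat further: 0.6 kcal/mol in the median against 0.4 kcal/mol, less than twice as far; these numbers leave aside how near the continuum model comes to the truth.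

Worked on this pair: a move of 1.4 kcal/mol, beyond the allowance of 1.1 kcal/mol; the propanoyl member has the lower barrier in the gas phase and in the conductor-like model of toluene alike: the order holds.

How often such an estimate holds was counted on some computed cases of the class; for further cases it may hold less often.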